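In the step `C=C1[C-:6](N)[C:5](=[CH2:1])[N+:4]1(C)N>>C=C([C:6](N)=[C:5]=[CH2:1])[N:4](C)N`, where the bond N4-C5 has to be broken and C5-C6 has to become a double bond, what does the barrier come to in two kinds of calculation, and what is to be allowed for on a next step of the same class?

What changes in this step is this: a carbon-nitrogen bond breaks and a carbon-carbon single bond becomes a double bond; the class of this step holds steps that start from one molecule, taken from a public data set and computed anew, that share one pattern of such changes with it. Membership goes by the changing bonds and by which of them share an atom, not by what else the molecule bears; the largest member has 10 non-hydrogen atoms.

The reactant is a four-membered ring of N4, C5, C6 and one unlabelled carbon. N4 carries the formal positive charge and bears a methyl group and an amino group. C6 carries the formal negative charge and bears an amino group. C5 lies between N4 and C6 in the ring and bears a double bond to the methylene end C1. The fourth ring atom, the unlabelled carbon, links C6 to N4 and bears a methylene group of its own. The product is an open chain with no formal charge. New in it is the double bond C5-C6, which places C5 between two double bonds, one to C6 and one to C1, with nothing else on it. C6 now bears its amino group, that double bond and the unlabelled carbon, and N4, a neutral nitrogen, bears the methyl group, the amino group and the same unlabelled carbon.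

The geometries come from B3LYP-D3(BJ)/def2-SVP; the barriers, electronic energies in the gas phase, count from the minimum at the reactant end of the path. From B3LYP/def2-SVP to B3LYP-D3(BJ)/def2-SVP this step's barrier goes from 8.4 kcal/mol to 8.5 kcal/mol: by +0.1 kcal/mol. Over 87 steps of the class, computed alike, that change has a median of +0.2 kcal/mol; its middle eight tenths run from -0.1 kcal/mol to +0.5 kcal/mol: this step lies inside that span. In the median the class hardly moves, by +0.2 kcal/mol: what matters is the allowance; what carries over to a next step computed alike is the barrier at B3LYP/def2-SVP plus the class's median, with an allowance of 0.3 kcal/mol, as an estimate of the barrier at B3LYP-D3(BJ)/def2-SVP: eight of ten or more of the counted steps lay inside. This step's own barriers, 8.4 kcal/mol at B3LYP/def2-SVP and 8.5 kcal/mol at B3LYP-D3(BJ)/def2-SVP, differ by 0.1 kcal/mol; the class's median added gives a sum of 8.6 kcal/mol, 0.1 kcal/mol away: within the allowance. This step belongs to the 87 steps counted.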